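Let us begin with what both paths have on the board. They start from the same two partners, `Cc1ccc(/[CH:5]=[S+:9]/[O-:1])cc1` and `FC(F)(F)[C:4]#[CH:2]`. In the one molecule, C5 carries a para-methylphenyl ring and is drawn doubly bonded to S9, and S9 carries O1, with a formal plus on sulfur and a formal minus on oxygen. In the other, C2 and C4 are joined by a triple bond; C4 carries the trifluoromethyl group and C2 carries one hydrogen. Whichever way the partners meet, these atoms end up in one ring of five: C5, S9, O1, C2 and C4. In both products C5-S9 drops to a single bond, and C2-C4 is drawn as a double bond.

The fork lies in how the ends of the three-atom unit, C5 and O1, pair with the two alkyne carbons. For the substituted carbon at oxygen path we write `Cc1ccc(/[CH:5]=[S+:9]/[O-:1])cc1.FC(F)(F)[C:4]#[CH:2]>>Cc1ccc([C@@H:5]2[S:9][O:1][C:4](C(F)(F)F)=[CH:2]2)cc1`: C5-C2 forms and O1-C4 forms, and the trifluoromethyl group ends up on the carbon bonded to oxygen. For the substituted carbon at carbon path we write `Cc1ccc(/[CH:5]=[S+:9]/[O-:1])cc1.FC(F)(F)[C:4]#[CH:2]>>Cc1ccc([C@H:5]2[S:9][O:1][CH:2]=[C:4]2C(F)(F)F)cc1`: C5-C4 forms and O1-C2 forms, and the trifluoromethyl group ends up on the carbon bonded to C5.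

Two questions go on the board. How far have the new bonds come at each transition state? And how high does each barrier stand?

At each transition state the reacting atoms form a ring of five atoms. Let us fix our yardstick for the changing bonds: by bond order is meant the Wiberg bond order in the IAO basis, at B3LYP-D3(BJ)/def2-SVP. We take the pairing with the trifluoromethyl carbon at oxygen now. In the calculation, C5-C2 has made 31% of its change in bond order at the transition state of the substituted carbon at oxygen path, and O1-C4 has made 27% of its change in bond order. Now we turn to the other pairing. The optimised structure has it that C5-C4 has made 26% of its change in bond order at the transition state of the substituted carbon at carbon path, while O1-C2 has made 30% of its change in bond order. Which of these two bonds has come further here? At the transition state of the substituted carbon at carbon path, O1-C2 and C5-C4 are about equally far along.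

Next we come to the heights. For these, unless something else is named, an energy here is an electronic energy at ωB97M-V/def2-TZVP on geometries from B3LYP-D3(BJ)/def2-SVP in the gas phase, and a barrier is counted from the separated molecules. Setting the two computed saddle points side by side, going from the substituted carbon at oxygen path to the substituted carbon at carbon path lowers the barrier in electronic energy above the separated molecules at ωB97M-V/def2-TZVP//B3LYP-D3(BJ)/def2-SVP in the gas phase by 2.5 kcal/mol, from 16.8 kcal/mol to 14.3 kcal/mol. The substituted carbon at carbon path is favoured over the substituted carbon at oxygen path, of the paths computed.

What separates the two transition states in their progress? The two paths are about the same in the mean share of their change in bond order that the two forming bonds have made and the synchronicity, all at the transition state. Where do they stand along their paths? Here the transition state is early in both paths.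

Let us now write the two rings at the product end, `Cc1ccc([C@H]2C=C(C(F)(F)F)OS2)cc1` and `Cc1ccc([C@H]2SOC=C2C(F)(F)F)cc1`. They carry the same atoms and differ in the place of the trifluoromethyl group. What do they come to, measured from their starting molecules? In the calculation, the reaction energy in electronic energy between the separate, relaxed molecules of the two sides at ωB97M-V/def2-TZVP//B3LYP-D3(BJ)/def2-SVP in the gas phase on the substituted carbon at carbon path, -59.1 kcal/mol, is lower than that on the substituted carbon at oxygen path, -55.8 kcal/mol.

One more pair of barriers goes on the board: the barrier in electronic energy above the separated molecules at B3LYP-D3(BJ)/def2-SVP in the gas phase on the substituted carbon at carbon path, 4.3 kcal/mol, is lower than that on the substituted carbon at oxygen path, 8.0 kcal/mol.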